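Notes on two reactions: the methoxy member, `CO[C:7]([CH:9]=[CH2:1])=[CH2:3].C[N:8]=[O:4]>>CO[C:7]1=[CH:9][CH2:1][O:4][N:8](C)[CH2:3]1`, and the acetoxy member, `CC(=O)O[C:7]([CH:9]=[CH2:1])=[CH2:3].C[N:8]=[O:4]>>CC(=O)O[C:7]1=[CH:9][CH2:1][O:4][N:8](C)[CH2:3]1`.

Read from left to right, both reactions drawn here are of one class: each is a hetero-Diels-Alder reaction of a diene with a heterodienophile.

One change separates the structures: the group on C7 is a methoxy group in the methoxy member and an acetoxy group in the acetoxy member. Either way an oxygen is attached to C7; it carries a methyl group in the methoxy member and an acetyl group in the acetoxy member. Everything else is shared. The diene is a four-carbon chain, running C3, C7, C9, C1, with double bonds C3-C7 and C9-C1 at its two ends. The heterodienophile is nitrosomethane: a methyl group on N8 and a double bond N8-O4. Two bonds form, C3-N8 and C1-O4. No bond breaks outright. C3-C7, C9-C1 and N8-O4 each drop to a single bond, and C7-C9 rises to a double bond. Note for later: C7 is an inner carbon of the diene. It gains no new bond itself; its neighbour C3 does. The changed group therefore sits next to an atom that gains a bond. The products are six-membered rings of C3, C7, C9, C1, O4 and N8, with O4 bonded to N8, the methyl group on N8, and the varied group on C7, at one end of the ring's double bond C7-C9.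

Either member's barrier starts from the separated molecules; one set of geometries, from B3LYP-D3(BJ)/def2-SVP, serves both kinds of energy, and the harmonic frequencies come from there too; gaps of 1.0 kcal/mol or less are left uncalled; every barrier below is computed at B3LYP-D3(BJ)/def2-SVP in the gas phase; a free energy here means 298.15 K and an ideal gas at 1 atm for every molecule; two freely moving molecules have become one body at the saddle point, which trades translation and rotation for vibration, and the free energy counts this trade where the electronic energy does not.

The methoxy member comes to a barrier of 5.0 kcal/mol in electronic energy, the acetoxy member to one of 3.3 kcal/mol; between the two lies a gap of 1.7 kcal/mol, the acetoxy member being the lower.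

In free energy the calculation gives 19.9 kcal/mol for the methoxy member and 18.1 kcal/mol for the acetoxy member: the acetoxy member has the lower one, by 1.8 kcal/mol.

Between electronic energy and free energy the two barriers move by +14.9 kcal/mol (the methoxy member) and +14.8 kcal/mol (the acetoxy member); the gap, the acetoxy member's barrier less the methoxy member's, goes from -1.7 kcal/mol to -1.8 kcal/mol: a move of 0.1 kcal/mol.

With 509 pairs of 516 reactions of this class counted, the sizes of the moves have these medians: 15.2 kcal/mol for a barrier, 0.4 kcal/mol for a gap; for eight of ten gaps the move is 0.7 kcal/mol or less; where the gap is called in electronic energy, in 357 pairs, the order holds in free energy in 325, turns in none and is too close to call in 32; this pair is among those counted.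

Should a further pair of this class come up, the gap in free energy is estimated as the gap in electronic energy, plus or minus 0.7 kcal/mol in eight cases of ten; a single barrier is another matter: its median move, 15.2 kcal/mol, is at least twice the gap's, 0.4 kcal/mol; what is counted is how the change of the kind of energy carries through a pair, not the error of the harmonic treatment.

For this pair the gap's move is 0.1 kcal/mol: within the 0.7 kcal/mol of eight in ten; the acetoxy member has the lower barrier in electronic energy and in free energy alike: the order holds.

How often such an estimate holds was counted on some computed cases of the class; for further cases it may hold less often.

Outside that comparison, on the same geometries, the more reliable ωB97M-V/def2-TZVP gives electronic barriers of 15.1 kcal/mol for the methoxy member and 12.1 kcal/mol for the acetoxy member.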